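Which carbon of the diene ends up bonded to which carbon of its partner, and what does the name exo or endo add to that?

I start with the structures. The diene is `Cl/[CH:3]=[CH:9]/[CH:6]=[CH2:8]`. C3 carries the chlorine, C9 and C6 are the inner carbons, and C8 is the methylene end. The partner is `CC(=O)/[CH:4]=[CH:5]/C(F)(F)F`. C4 carries the acetyl group and C5 carries the trifluoromethyl group. The two ends of the diene meet the two carbons of that double bond, and a ring of six atoms closes.

There are two ways to pair them. On the ortho paths, C8-C5 forms and C3-C4 forms. On the meta paths, C8-C4 forms and C3-C5 forms. Either way C6-C9 rises to a double bond, while C8-C6 and C9-C3 drop to single bonds. C4-C5 drops to a single bond as well.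

Each pairing then goes by two names, exo and endo. That makes four paths and four products: the exo ortho path leads to `CC(=O)[C@H]1[C@H](C(F)(F)F)CC=C[C@@H]1Cl`, the exo meta path to `CC(=O)[C@H]1CC=C[C@H](Cl)[C@@H]1C(F)(F)F`, the endo ortho path to `CC(=O)[C@@H]1[C@H](Cl)C=CC[C@H]1C(F)(F)F`, and the endo meta path to `CC(=O)[C@H]1CC=C[C@@H](Cl)[C@@H]1C(F)(F)F`.

Three questions are open. How far has each new bond come at the transition state? What barrier does each path have? Does the pairing or the name separate those barriers?

I need a measure of bond progress: bond orders are Wiberg bond orders in the IAO basis, at B3LYP-D3(BJ)/def2-SVP.

Now I walk the paths in turn. The forming bonds stand at 2.07 Å for C8-C5 and 2.51 Å for C3-C4 at the transition state of the exo ortho path. C8-C5 has covered 44% of the way to its product bond order, and C3-C4 has covered 24% of the way to its product bond order.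

I switch to the other pairing under the same name. The forming bonds measure 2.34 Å for C8-C4 and 2.16 Å for C3-C5 at the transition state of the exo meta path. C8-C4 has covered 31% of the way to its product bond order, and C3-C5 has covered 39% of the way to its product bond order.

Back to the ortho pairing, this time under the name endo. The optimised structure has 2.09 Å for C8-C5 and 2.49 Å for C3-C4 at the transition state of the endo ortho path. C8-C5 has covered 44% of the way to its product bond order, and C3-C4 has covered 23% of the way to its product bond order.

One path remains, the meta pairing under the name endo. Its forming bonds stand at 2.28 Å for C8-C4 and 2.23 Å for C3-C5 at the transition state of the endo meta path. C8-C4 has covered 32% of the way to its product bond order, and C3-C5 has covered 37% of the way to its product bond order.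

The geometry is laid out. Now the heights, and they need a common zero: barriers are counted from the separated molecules; unless something else is named they are given in electronic energy, in the gas phase, at ωB97M-V/def2-TZVP//B3LYP-D3(BJ)/def2-SVP.

I set the two ortho paths side by side straight away: the barrier in electronic energy above the separated molecules at ωB97M-V/def2-TZVP//B3LYP-D3(BJ)/def2-SVP in the gas phase of the endo ortho path and that of the exo ortho path lie 0.3 kcal/mol apart, which counts as about the same. The endo ortho path and the exo ortho path lie too close to name a winner.

Next I put all four in one line: in rising order of the barrier in electronic energy above the separated molecules at ωB97M-V/def2-TZVP//B3LYP-D3(BJ)/def2-SVP in the gas phase: the endo ortho path, 12.9 kcal/mol, and the exo ortho path, 13.2 kcal/mol, about the same; the endo meta path, 15.9 kcal/mol, and the exo meta path, 15.9 kcal/mol, about the same.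

Now I cross from one pairing to the other under the name endo: the barrier in electronic energy above the separated molecules at ωB97M-V/def2-TZVP//B3LYP-D3(BJ)/def2-SVP in the gas phase of the endo meta path lies 3.0 kcal/mol above that of the endo ortho path. I also cross both the pairing and the name: the barrier in electronic energy above the separated molecules at ωB97M-V/def2-TZVP//B3LYP-D3(BJ)/def2-SVP in the gas phase of the endo ortho path lies 3.0 kcal/mol below that of the exo meta path. Across the four, the calculation finds a range of 3.0 kcal/mol between the lowest and the highest value of the barrier in electronic energy above the separated molecules at ωB97M-V/def2-TZVP//B3LYP-D3(BJ)/def2-SVP in the gas phase in the series.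

Then the products: in rising order of the reaction energy in electronic energy between the separate, relaxed molecules of the two sides at ωB97M-V/def2-TZVP//B3LYP-D3(BJ)/def2-SVP in the gas phase: the exo ortho path, -50.7 kcal/mol; the exo meta path, -47.4 kcal/mol, and the endo ortho path, -46.9 kcal/mol, and the endo meta path, -46.7 kcal/mol, about the same.

That leaves the transition states themselves, one question at a time. Where do they stand on the way from the starting molecules to the ring? The transition state is early in all four paths.

On the ortho paths, which of the two new bonds has come further? At the transition state of the exo ortho path, C3-C4 is less advanced than C8-C5, and at the transition state of the endo ortho path, C3-C4 is less advanced than C8-C5.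

For the meta paths I set the two lengths of each structure beside each other. C8-C4 at the transition state of the exo meta path, 2.34 Å, is longer than C3-C5, 2.16 Å. C3-C5 at the transition state of the endo meta path, 2.23 Å, is shorter than C8-C4, 2.28 Å.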